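`CCC(CC)[S@@H+:5][SiH2-:7]>>CCC(CC)[S:5][SiH3:7]`

`Clc1ccccc1C(c1ccccc1Cl)[S@H+:5][SiH2-:7]>>Clc1ccccc1C(c1ccccc1Cl)[S:5][SiH3:7]`

The two reactions drawn here belong to one class: read from left to right, each is a shift of a hydrogen from sulfur to silicon in the Lewis adduct of a silylene with a single thiol molecule, the second half of the insertion into the S-H bond, computed in the gas phase.

The single change between the two structures lies in the pair of groups on the carbon bound to S5: the ethyl member carries two ethyl groups there, the 2-chlorophenyl member two 2-chlorophenyl groups. In each of the two rings of the 2-chlorophenyl member, the chlorine stands on the ring carbon adjacent to the one that joins the ring to that carbon. Apart from these groups, the two reactants are drawn alike. Each is an adduct in which S5 bears three substituents: that carbon, the hydrogen H5 and the silicon atom Si7. S5 carries a formal positive charge and Si7, with two hydrogens of its own, a formal negative charge. In both reactions one bond breaks and one forms, and both involve H5: S5-H5 breaks and Si7-H5 forms. S5 and Si7 are bonded on both sides of the arrow. The changed groups stand on none of the reacting atoms; their carbon is next to S5, the atom that loses H5, and two bonds from Si7. Each product is a neutral molecule with no formal charges, in which S5 is bound to the same carbon and to Si7, and Si7 carries three hydrogens.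

Both members' barriers are counted from the reactant at its lowest located minimum; both kinds of energy rest on the geometries computed at B3LYP-D3(BJ)/def2-SVP, and the harmonic frequencies are computed there too; gaps of 1.0 kcal/mol or less are left uncalled; all barriers here come from one level, B3LYP-D3(BJ)/def2-SVP, in the gas phase; the free energies are for 298.15 K, each molecule taken as an ideal gas at 1 atm. The ethyl member's barrier stands at 16.3 kcal/mol and the 2-chlorophenyl member's at 14.5 kcal/mol in electronic energy, a gap of 1.8 kcal/mol with the 2-chlorophenyl member as the lower. In free energy the calculation gives 14.3 kcal/mol for the ethyl member and 12.2 kcal/mol for the 2-chlorophenyl member, a gap of 2.1 kcal/mol with the 2-chlorophenyl member as the lower. Going from electronic energy to free energy, the barrier of the ethyl member moves by -2.0 kcal/mol, that of the 2-chlorophenyl member by -2.3 kcal/mol; with its sign, as the 2-chlorophenyl member's barrier less the ethyl member's, the gap reads -1.8 kcal/mol and then -2.1 kcal/mol: a move of 0.3 kcal/mol. Across 123 counted pairs of 117 reactions in this class, 2.3 kcal/mol is the median size of a barrier's move and 0.4 kcal/mol that of a gap's; eight of ten gaps move by 0.9 kcal/mol or less; the order that is called in electronic energy, in 50 pairs, stands in free energy in 41, is turned round in none and is too close to call in 9; this pair is one of those counted. For a further pair of this class, the gap in free energy is usually found within 0.9 kcal/mol of the gap in electronic energy; against a gap's 0.4 kcal/mol, a barrier's own median move is 2.3 kcal/mol: twice as much or more; the 0.9 kcal/mol comes from the spread of the gaps' moves and says nothing of the error of the harmonic treatment. This pair's gap moves by 0.3 kcal/mol, within the allowance of 0.9 kcal/mol; the pair's order holds: the 2-chlorophenyl member has the lower barrier in electronic energy and in free energy.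

How often such an estimate holds was counted on some computed cases of the class; for further cases it may hold less often.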